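`COC(=O)[C@H:3]1[CH2:4][C@@H:10]2[CH:9]=[CH:1][C@H:11]1[CH:8]=[CH:6]2>>COC(=O)[CH:3]=[CH2:4].[cH:10]1[cH:9][cH:1][cH:11][cH:8][cH:6]1`
`O=C(C(F)(F)F)[C@@H:3]1[CH2:4][C@@H:10]2[CH:9]=[CH:1][C@H:11]1[CH:8]=[CH:6]2>>O=C(C(F)(F)F)[CH:3]=[CH2:4].[cH:10]1[cH:9][cH:1][cH:11][cH:8][cH:6]1`
Read from left to right, both reactions drawn here are of one class: each is a retro-Diels-Alder loss of an alkene from a bicyclooctadiene to an arene.

One change separates the two drawings: the group on C3 is methoxycarbonyl in the methoxycarbonyl member and trifluoroacetyl in the trifluoroacetyl member. Everything else in the skeleton is the same, labels included. Both groups attach to C3 through a carbonyl carbon; the difference is the other substituent on that carbon, a methoxy group in one and a trifluoromethyl group in the other. Skeleton, for later: C10 and C11 are the bridgeheads of the bicyclooctadiene, and three two-carbon bridges join them. C9-C1 and C8-C6 are the bridges with double bonds. C3-C4 is the saturated bridge, with C3 tied to C11 and C4 tied to C10. C4 is a plain methylene carbon. In both members two bonds break, C10-C4 and C11-C3, and C3-C4 rises to a double bond. The changed group therefore sits directly on a reacting atom: C3 is an end of the broken C11-C3 bond. Products: C10, C9, C1, C11, C8 and C6 end up as benzene in both members. C3 and C4 end up as an alkene that still carries the group on C3, so each member gives its own alkene.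

All barriers here are electronic energies in the gas phase; both members' barriers are counted from the reactant at its lowest located minimum; a gap is called only where it is larger than 1.0 kcal/mol; the geometries come from B3LYP-D3(BJ)/def2-SVP for both levels.

At B3LYP-D3(BJ)/def2-SVP the calculation gives 22.6 kcal/mol for the methoxycarbonyl member and 18.2 kcal/mol for the trifluoroacetyl member: the two lie 4.4 kcal/mol apart, and the trifluoroacetyl member has the lower barrier.

The barriers at ωB97M-V/def2-TZVP are 30.0 kcal/mol for the methoxycarbonyl member and 26.8 kcal/mol for the trifluoroacetyl member; the trifluoroacetyl member's is the lower by 3.2 kcal/mol.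

The change from B3LYP-D3(BJ)/def2-SVP to ωB97M-V/def2-TZVP moves the methoxycarbonyl member's barrier by +7.4 kcal/mol and the trifluoroacetyl member's by +8.6 kcal/mol: the gap (the trifluoroacetyl member's barrier less the methoxycarbonyl member's) goes from -4.4 kcal/mol to -3.2 kcal/mol and so moves by 1.2 kcal/mol.

Across 86 counted pairs of 83 reactions in this class, a gap moves by 0.3 kcal/mol in the median where a barrier moves by 6.7 kcal/mol (sizes alone), and by 0.9 kcal/mol or less in eight pairs of ten; the order that is called at B3LYP-D3(BJ)/def2-SVP, in 35 pairs, stands at ωB97M-V/def2-TZVP in 34, is turned round in none and is too close to call in 1; this pair is one of those counted.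

For a further pair of this class, take the gap at B3LYP-D3(BJ)/def2-SVP as the estimate of the gap at ωB97M-V/def2-TZVP, usually to within 0.9 kcal/mol; against a gap's 0.3 kcal/mol, a barrier's own median move is 6.7 kcal/mol: twice as much or more; none of these numbers says how accurate either level is.

The gap of this pair moves by 1.2 kcal/mol, which lies beyond the 0.9 kcal/mol of eight in ten; the pair's order holds: the trifluoroacetyl member has the lower barrier at B3LYP-D3(BJ)/def2-SVP and at ωB97M-V/def2-TZVP.

How often such an estimate holds was counted on some computed cases of the class; for further cases it may hold less often.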